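Let us begin with what the forecaster could see, and what it could not. It had the structures in front of it, the bonds that change, the level and the medium. It had no number of the calculation, so you should read its reasoning as you would read your own at the blackboard, with no computer at hand.

Here is the reaction as drawn: `C[C@H:7]([O:4][CH3:8])[CH:6]=[O:5]>>[O:4]=[CH2:8].C/[CH:7]=[CH:6]/[OH:5]`. What do you see on the left? C7 carries a methyl group, the aldehyde carbon C6 and the methoxy oxygen O4, and O4 is joined to the methyl carbon C8, which holds H8. On the right you have formaldehyde and an enol. Now count what must happen. O5-H8 forms, while C8-H8 and O4-C7 break. In the same step C8-O4 rises to a double bond, C7-C6 rises to a double bond and C6-O5 drops to a single bond. The reacting atoms H8, C8, O4, C7, C6 and O5 form a ring of six atoms at the transition state.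

The forecaster reasoned that the step would be uphill. It argued that a strong carbon-oxygen single bond and a carbon-hydrogen bond would be traded for the weaker carbon-carbon pi bond of an enol plus the carbonyl of formaldehyde. It expected the enol to be the less stable tautomer as well. How high should that climb be? The forecaster thought that even a thermoneutral cycle of this sort would be costly, since the hydrogen shift and the bond cleavage would have to proceed in one motion. It expected an uphill version to lie higher still. What would that mean for the geometry? The forecaster concluded that so uphill a step should have a late transition state. It expected O4-C7 to be strongly stretched by then, and it expected H8 to stand roughly midway with a slight lean towards O5.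

Now turn to the calculation, and first to its conventions: barriers are counted from the minimum at the reactant end of the path; unless something else is named they are given in electronic energy, in the gas phase, at M06-2X/def2-TZVP//B3LYP-D3(BJ)/def2-SVP. Start with the balance of the step, where the calculation arrives at a reaction energy in electronic energy between the minima at the two ends of the path at M06-2X/def2-TZVP//B3LYP-D3(BJ)/def2-SVP in the gas phase that comes to 13.3 kcal/mol. For the climb itself it has a 60.9 kcal/mol barrier in electronic energy above the minimum at the reactant end of the path at M06-2X/def2-TZVP//B3LYP-D3(BJ)/def2-SVP in the gas phase. The blind forecast of 53.0 kcal/mol for the barrier in electronic energy above the minimum at the reactant end of the path at M06-2X/def2-TZVP//B3LYP-D3(BJ)/def2-SVP in the gas phase was 7.9 kcal/mol too low. The path runs in one stage.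

What about the geometry? Take the carbon-oxygen bond that breaks. The optimised structures have O4-C7 at 1.41 Å at the reactant end of the path and O4-C7 at 1.97 Å at the transition state. On this distance, the forecast of 2.00 Å for O4-C7 was 0.03 Å too long, which counts as a hit. Where is the hydrogen? On the side of C8 you find C8-H8 at 1.11 Å at the reactant end of the path and C8-H8 at 1.37 Å at the transition state. For O5 the reference is O5-H8 at 0.98 Å at the product end of the path, set beside O5-H8 at 1.22 Å at the transition state. The forecast of 1.25 Å for O5-H8 was 0.03 Å too long, which counts as a hit.

How far have the bonds come by this point? The bond orders are of Wiberg's kind, in the IAO basis and the charges are IAO charges, at B3LYP-D3(BJ)/def2-SVP. The three bonds that form or break carry a bond order of 0.45 for O5-H8 at the transition state, a bond order of 0.43 for C8-H8 and a bond order of 0.40 for O4-C7. The other three bonds carry a bond order of 1.39 for C8-O4, a bond order of 1.36 for C7-C6 and a bond order of 1.37 for C6-O5. For the travelling hydrogen, the calculation sets H8 with a charge of 0.11 e at the reactant end of the path beside H8 with a charge of 0.23 e at the transition state. Put the bond orders on a common scale and you can read the progress of each bond: O4-C7 has made 58% of its change in bond order, and O5-H8 has made 57% of its change in bond order. Likewise, C8-H8 has made 55% of its change in bond order. The three forming and breaking bonds have made 57% of their change in bond order on average. As for where the structure stands along the path, the blind forecast that the transition state would be late does not hold: the saddle point is central.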